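`FC(F)(F)O[c:7]1[n:11][n:3][cH:5][n:2][n:10]1.[CH:6]#[CH:9]`

Two bonds have to be made, C7-C6 and C5-C9, and no pair of atoms has to come apart, in the reaction `FC(F)(F)O[c:7]1[n:11][n:3][cH:5][n:2][n:10]1.[CH:6]#[CH:9]>>FC(F)(F)O[C@:7]12[N:11]=[N:3][C@H:5]([N:2]=[N:10]1)[CH:9]=[CH:6]2`. As drawn, from left to right, this step is a Diels-Alder reaction of an azine with an alkyne. On the left stands the azine, a six-membered ring that runs C7, N11, N3, C5, N2, N10 and back to C7: four nitrogens and two carbons, with the two carbons opposite each other. C7 carries the trifluoromethoxy group through its oxygen, and C5 carries one hydrogen. Beside the azine stands acetylene, two carbons, C6 and C9, each with one hydrogen. On the right stands a single bicyclic molecule with C7 and C5 as its bridgeheads. Three two-atom bridges join those bridgeheads: N11 and N3, N10 and N2, C6 and C9. N11-N3 rises to a double bond, likewise N10-N2. C7-N10, C7-N11, N3-C5 and N2-C5 each drops to a single bond. C6-C9, a triple bond in acetylene, is a double bond in the product. C7 now has four single bonds, to oxygen, N10, N11 and C6. C5 has four as well, to hydrogen, N2, N3 and C9. Each reaction energy is taken between the separate, relaxed molecules of the two sides; the two levels differ in how the energy is computed, not in the structures: the geometries are those of B3LYP-D3(BJ)/def2-SVP; electronic energies in the gas phase are used throughout. This step's reaction energy reads -34.9 kcal/mol at B3LYP/def2-SVP and -41.2 kcal/mol at B3LYP-D3(BJ)/def2-SVP; that is a shift of -6.3 kcal/mol. In this class, with 182 steps counted, the median shift is -8.8 kcal/mol, with eight of ten between -11.0 kcal/mol and -6.9 kcal/mol; among those counted, this step lies over that span. For a further step of this class, the reaction energy at B3LYP-D3(BJ)/def2-SVP is estimated as the one at B3LYP/def2-SVP less 8.8 kcal/mol, with a margin of 2.2 kcal/mol (how far that span reaches from its median); what the margin covers is the shift's spread among the counted steps, not the error of either level. For this step the rule yields -34.9 kcal/mol less 8.8 kcal/mol, that is -43.7 kcal/mol; the value computed at B3LYP-D3(BJ)/def2-SVP is -41.2 kcal/mol, 2.5 kcal/mol away, outside the margin; without the median shift the two values lie 6.3 kcal/mol apart.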